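Two bonds have to be made in `O=S(=O)(c1ccccc1)[CH:3]=[N+:5]=[N-:4].CO[C:6]#[CH:7]>>CO[C:6]1=[CH:7][N:4]=[N:5][C@H:3]1S(=O)(=O)c1ccccc1`: C3-C6 and N4-C7.

As drawn, from left to right, this step is a 1,3-dipolar cycloaddition of a diazo compound to an alkyne.

The left side holds two molecules. One is `[N-:4]=[N+:5]=[CH:3]S(=O)(=O)c1ccccc1`, in which C3 carries one hydrogen and a sulfonyl group, whose sulfur also bears two oxygen atoms and a phenyl ring. C3 is drawn with a double bond to N5, which has a positive formal charge, and the end nitrogen N4 has a negative formal charge. The other is `[CH:7]#[C:6]OC`, methoxyacetylene, with the methoxy oxygen on C6 and one hydrogen on C7 of the triple bond C6-C7.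

The right side holds one molecule, `CO[C:6]1=[CH:7][N:4]=[N:5][C@H:3]1S(=O)(=O)c1ccccc1`, a ring of five atoms, three of them carbon and two nitrogen, with no formal charges. The new bond C3-C6 joins the diazo carbon to the alkyne carbon that bears the methoxy group. The new bond N4-C7 joins the end nitrogen to the alkyne carbon that bears hydrogen. C3-N5 drops to a single bond, and C6-C7 is a double bond on the product side, inside the ring. The sulfonyl group on C3 now stands on a ring carbon with four different neighbours, and the product is drawn as one enantiomer at that centre.

By reaction energy is meant the difference between the separate, relaxed molecules of the two sides; only the level of the energy changes: the geometries are those of B3LYP-D3(BJ)/def2-SVP; all energies are electronic energies in the gas phase. This step's reaction energy reads -58.5 kcal/mol at M06-2X/def2-TZVP and -63.9 kcal/mol at ωB97M-V/def2-TZVP; that is a shift of -5.4 kcal/mol. In this class, with 479 steps counted, the median shift is -5.3 kcal/mol, with eight of ten between -6.2 kcal/mol and -4.4 kcal/mol; this step, one of those counted, lies inside that span. On a further step of the class, the reaction energy at ωB97M-V/def2-TZVP is estimated as the one at M06-2X/def2-TZVP less 5.3 kcal/mol, with a margin of 0.9 kcal/mol, as far as that span reaches from the median; such a margin covers the move from one level to the other and says nothing of the error left at the second. This step by the rule: -58.5 kcal/mol less 5.3 kcal/mol comes to -63.8 kcal/mol, where ωB97M-V/def2-TZVP gives -63.9 kcal/mol, 0.1 kcal/mol away, inside the margin.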